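As drawn in `C[C:3]#[N+:9][N-:8]/[C:5](C)=[N:4]/c1ccc(F)cc1>>C[c:3]1[n:9][n:8][c:5](C)[n:4]1-c1ccc(F)cc1`, a methyl group sits on C3, a second methyl group sits on C5, and a para-fluorophenyl group sits on N4. The step drawn here, read from left to right, is a ring closure of an N-imidoyl nitrile imine to a 4H-1,2,4-triazole. The reactant is an open chain of five atoms, C3, N9, N8, C5 and N4 in that order. C3 is joined to N9 by a triple bond, N9 carries the formal positive charge, and N8 carries the formal negative charge. N8 is joined to C5 by a single bond, and C5 is joined to N4 by a double bond. One bond forms, C3-N4, between the two ends of the chain, and it closes a five-membered ring. In the same step N8-C5 rises to a double bond, C5-N4 drops to a single bond, and C3-N9 drops to a double bond. The product `C[c:3]1[n:9][n:8][c:5](C)[n:4]1-c1ccc(F)cc1` is drawn with both formal charges gone, and N4 now bears C3, C5 and the aryl ring. Geometries from B3LYP-D3(BJ)/def2-SVP; on them electronic energies in the gas phase, barriers from the reactant at its lowest located minimum. This step's barrier reads 6.4 kcal/mol at B3LYP/def2-SVP and 5.2 kcal/mol at B3LYP-D3(BJ)/def2-SVP, a move by -1.2 kcal/mol. In its class 65 steps are computed alike, median move -1.5 kcal/mol; eight of ten moves range from -1.7 kcal/mol to -1.1 kcal/mol: this step lies inside that span. The B3LYP-D3(BJ)/def2-SVP barrier of a next step computed alike is estimated from its B3LYP/def2-SVP barrier by adding the class's median, and 0.4 kcal/mol is the allowance: in the class itself that held for eight of ten or more of the steps. With nothing added this step's barriers at B3LYP/def2-SVP and at B3LYP-D3(BJ)/def2-SVP lie 1.2 kcal/mol apart; the sum with the median is 4.9 kcal/mol, 0.3 kcal/mol the distance left: within the allowance. This step is one of the 65 steps counted.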